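`CC(C)[N+:2](=[CH2:4])[CH-:9]C.O[CH2:1]O`

Let us start with the bonds. C1-C9 forms, C4-H1 forms, C1-H1 breaks, and C4-N2 drops to a single bond. On the board we have `[CH2:4]=[N+:2]([CH-:9]C)C(C)C`. Its N2 carries the formal positive charge, an isopropyl group and a double bond to the methylene end C4, and C9 next to it carries the formal negative charge and a methyl group. Beside it stands `O[CH2:1]O`, whose C1 holds two hydroxyl groups and H1. H1 moves from C1 to C4, and C1 ends up bonded to C9. That gives `CC(C)[N:2]([CH3:4])[CH:9](C)[CH:1](O)O`, where N2 bears a methyl group, the isopropyl group and C9, and C9 bears its methyl group and C1 with both hydroxyl groups. All of these changes belong to the same step.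

We have one saddle point for this step, optimised at B3LYP-D3(BJ)/def2-SVP along with the minima on both sides. Every other level is a single point on those geometries. How high is the barrier to this hydrogen transfer and new carbon-carbon bond? And what does each of the other levels give for the same saddle point?

Our convention for all that comes: the level is B3LYP-D3(BJ)/def2-SVP in the gas phase and the energies are given in electronic energy, unless something else is named; a barrier is counted from the separated molecules. The calculation finds a 27.1 kcal/mol barrier in electronic energy above the separated molecules at B3LYP-D3(BJ)/def2-SVP in the gas phase. Taking one functional after another, we write beside it a 33.9 kcal/mol barrier in electronic energy above the separated molecules at B3LYP/def2-SVP//B3LYP-D3(BJ)/def2-SVP in the gas phase. Next on the board comes a 35.2 kcal/mol barrier in electronic energy above the separated molecules at M06-2X/def2-TZVP//B3LYP-D3(BJ)/def2-SVP in the gas phase.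

Now the shifts, in the same order of levels. At B3LYP-D3(BJ)/def2-SVP, in electronic energy, the D3(BJ) dispersion term lowers the barrier, counted from the separated molecules, by 6.7 kcal/mol. In electronic energy in the gas phase, the change from B3LYP-D3(BJ)/def2-SVP to M06-2X/def2-TZVP//B3LYP-D3(BJ)/def2-SVP raises the barrier, counted from the separated molecules, by 8.1 kcal/mol.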